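`CCOC(=O)C[S:8]C.C=C[CH2:7][Br:4]`

We have two bonds to deal with: S8-C7 forms and C7-Br4 breaks. We draw the whole step on the board: `CCOC(=O)C[S:8]C.C=C[CH2:7][Br:4]>>C=C[CH2:7][S@@+:8](C)CC(=O)OCC.[Br-:4]`. As drawn, from left to right, this step is a bimolecular alkylation of a sulfide by an alkyl halide to a sulfonium salt.

Let us go through the partners. In `CCOC(=O)C[S:8]C`, S8 has two carbon neighbours: a methyl group and a methylene group attached to the ethyl ester. In `C=C[CH2:7][Br:4]`, C7 stands between a vinyl group and Br4, and Br4 is bonded to C7 alone. On the right of the arrow, in `C=C[CH2:7][S@@+:8](C)CC(=O)OCC`, S8 has three carbon neighbours and a formal positive charge, with C7 as the new one. Br4 stands alone as `[Br-]`, with a formal negative charge. The carbon-carbon double bond and the ester group are drawn the same on both sides of the arrow. Both changing bonds share one atom, C7, so that is the atom to keep an eye on.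

Two things are open for us: where the transition state stands on the path, and how the two bonds divide their change between them.

We fix our terms now. Barriers are counted from the complex of the two partners; unless something else is named they are given in electronic energy, in a conductor-like polarizable continuum model of acetonitrile, at B3LYP-D3(BJ)/ma-def2-SVP (with p functions on hydrogen); the geometries were optimised in that medium too. Bond orders are Wiberg bond orders in the IAO basis.

Let us begin with the contact between S8 and C7, and with C7-Br4. 2% into the stretch of the path in which the bonds change, the electronic energy at B3LYP-D3(BJ)/ma-def2-SVP (with p functions on hydrogen) in a conductor-like polarizable continuum model of acetonitrile stands at 2.7 kcal/mol above the complex of the two partners; S8-C7 is 3.12 Å long (bond order 0.03), C7-Br4 is 2.13 Å long (0.84).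

Where on the path does the transition state lie? The transition state comes at 52% of the stretch of the path in which the bonds change. How high is it? The climb to that transition state is a 10.8 kcal/mol barrier in electronic energy above the complex of the two partners at B3LYP-D3(BJ)/ma-def2-SVP (with p functions on hydrogen) in a conductor-like polarizable continuum model of acetonitrile. Beside it stands an 18.9 kcal/mol barrier in electronic energy above the complex of the two partners at ωB97M-V/def2-TZVP//B3LYP-D3(BJ)/ma-def2-SVP (with p functions on hydrogen) in a conductor-like polarizable continuum model of acetonitrile.

And how far have the bond orders moved at that saddle point? The two forming and breaking bonds have made 50% of their change in bond order at the transition state, on average: by that measure (under 40% early, over 60% late) it is central; where it lies on the way, in per cent of the stretch, is another measure.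

Now the second thing on our list. Do S8-C7 and C7-Br4 change together, or one after the other? Along the path C7-Br4 changes before S8-C7. On the scale of the stretch, we can put a mark for each bond: C7-Br4 reaches half of its change at 39% of the stretch of the path in which the bonds change, and S8-C7 reaches half of its change at 64% of that stretch.

We go back to S8-C7 and C7-Br4 once more, at the last point we mark on the board. 98% into the stretch of the path in which the bonds change, the electronic energy at B3LYP-D3(BJ)/ma-def2-SVP (with p functions on hydrogen) in a conductor-like polarizable continuum model of acetonitrile stands at 1.2 kcal/mol above the complex of the two partners; S8-C7 is 1.99 Å long (bond order 0.83), C7-Br4 is 3.19 Å long (0.03). The point at 98% of that stretch is not the path's end: its energy stands 9.0 kcal/mol above the minimum at the product end of the path. The step has a reaction energy of -7.8 kcal/mol in electronic energy between the minima at the two ends of the path at B3LYP-D3(BJ)/ma-def2-SVP (with p functions on hydrogen) in a conductor-like polarizable continuum model of acetonitrile.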